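`C/[N:9]=[CH:2]/[CH:4]=[N+:3]=[N-:1]>>C[n:9]1[cH:2][cH:4][n:3][n:1]1`

`C/[N:9]=[CH:2]/[C:4](C(F)(F)F)=[N+:3]=[N-:1]>>C[n:9]1[cH:2][c:4](C(F)(F)F)[n:3][n:1]1`

As drawn, from left to right, either reaction is a ring closure of an alpha-diazoimine to a 1,2,3-triazole.

The hydrogen member and the trifluoromethyl member share one chain of atoms: N9, C2, C4, N3, N1. A methyl group sits on the imine nitrogen N9, which is double-bonded to C2. C2 carries a hydrogen and is singly bonded to C4. C4 is double-bonded to N3, and N3 is double-bonded to the end nitrogen N1; as drawn, N3 bears the positive charge and N1 the negative one. The two ends of the chain join: N9-N1 forms, and no bond breaks. In the same step, N9-C2 and C4-N3 drop to single bonds and C2-C4 rises to a double bond. The one difference between the members is the group on C4: a hydrogen in the hydrogen member, a trifluoromethyl group in the trifluoromethyl member. C4 is neither end of the new bond. It stands two bonds from N1, through N3, and two bonds from N9, through C2. Each product is a neutral triazole, a ring of five atoms. In both products, the methyl group is on N9, and C4, now a ring carbon, still bears its group.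

The zero of both barriers is the reactant at its lowest located minimum; a gap is called only where it is larger than 1.0 kcal/mol; one set of geometries, from the gas phase, serves both media; all barriers here are electronic energies from one level, B3LYP-D3(BJ)/def2-SVP.

In the gas phase, the hydrogen member has a barrier of 7.9 kcal/mol and the trifluoromethyl member one of 6.3 kcal/mol; the trifluoromethyl member's is the lower by 1.6 kcal/mol.

The hydrogen member's barrier stands at 8.2 kcal/mol and the trifluoromethyl member's at 6.3 kcal/mol in a conductor-like polarizable continuum model of toluene, a gap of 1.9 kcal/mol with the trifluoromethyl member as the lower.

From the gas phase to the conductor-like model of toluene the hydrogen member's barrier moves by +0.3 kcal/mol and the trifluoromethyl member's by 0.0 kcal/mol; the gap, the trifluoromethyl member's barrier less the hydrogen member's, goes from -1.6 kcal/mol to -1.9 kcal/mol: a move of 0.3 kcal/mol.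

Among 31 counted pairs that 31 reactions of the class form, the same change of medium moves a barrier by 0.3 kcal/mol in the median and a pair's gap by 0.3 kcal/mol, sizes without sign; eight of ten gaps move by 0.5 kcal/mol or less; of the 18 pairs whose gap is called in the gas phase, the order is kept in the conductor-like model of toluene by 17, turned round by none and too close to call for 1; this pair is among those counted.

When a further pair of the class is taken up, the gap in the conductor-like model of toluene is usually found within 0.5 kcal/mol of the gap in the gas phase; against a gap's 0.3 kcal/mol, a barrier's own median move is 0.3 kcal/mol: no more; these numbers are on the change of medium alone, not on how true the continuum model is.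

With 0.3 kcal/mol, the move of this pair's gap lies within the 0.5 kcal/mol that eight of ten keep; the pair's order holds: the trifluoromethyl member has the lower barrier in the gas phase and in the conductor-like model of toluene.

How often such an estimate holds was counted on some computed cases of the class; for further cases it may hold less often.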